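`C=[CH:1]/[CH:2]=[C:7](/N)[CH:3]=O`

Two bonds have to break and one has to form: C7-C3 breaks, C2-C1 breaks, and C3-C1 forms. The whole step reads `C=[CH:1]/[CH:2]=[C:7](/N)[CH:3]=O>>N[C:7]#[CH:2].C=[CH:1][CH:3]=O`. In the reactant `C=[CH:1]/[CH:2]=[C:7](/N)[CH:3]=O` the carbon C7 carries both the amino group and the formyl carbon C3, and it is joined by a double bond to C2. C2 in turn holds C1, the inner carbon of the terminal vinyl group. In the products the formyl carbon sits on C1, which gives `C=[CH:1][CH:3]=O`, and the two carbons left over, C7 and C2, make up the aminoalkyne `N[C:7]#[CH:2]`. The bond C7-C2 is drawn double in the reactant and triple in the product. The four atoms C1, C2, C7 and C3 are thus the corners of a four-membered ring at the saddle point, and the formyl group is handed from one end of the C7-C2 unit to the substituent on the other end.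

Several things remain open from the drawings alone. How long are the three forming and breaking bonds at the saddle point? Which of them has changed the greater share? Does the saddle point look like the reactant or like the two fragments?

On the geometry, the calculation gives lengths of 1.55 Å for C3-C1 and 1.72 Å for C7-C3 and 1.94 Å for C2-C1 at the transition state. For what follows, the charges are IAO charges and the bond orders are of Wiberg's kind, in the IAO basis, at B3LYP-D3(BJ)/def2-SVP on the data set's geometries. The calculation finds that C3-C1 has made 85% of its change in bond order at the transition state, while C7-C3 has made 40% of its change in bond order. The second breaking bond lies between these two values: C2-C1 has made 61% of its change in bond order. Of the new bond and the bond that holds the formyl carbon in the reactant, C3-C1 is further along than C7-C3 at the transition state. The bond inside the departing two-carbon unit shows a bond order of 1.88 for C7-C2 at the transition state. As a measure of how evenly the changes are spread, the calculation gives a synchronicity of 0.81 at the transition state. On the position of the saddle point between the two sides, the transition state is late.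

The energies come next, and their convention must be fixed beforehand: the level is B3LYP-D3/TZVP in the gas phase and the energies are given in electronic energy, unless something else is named; a barrier is counted from the reactant as the data set optimised it on its own. The energies are the RGD1 data set's own, at B3LYP-D3/TZVP; the set assigned the saddle point to this reaction with a trained classifier and reports no path followed from it at a DFT level; bond orders and charges are ours, at B3LYP-D3(BJ)/def2-SVP on the data set's geometries. What the assignment of the saddle point rests on is therefore said there and nowhere else in this discussion. How high is the climb from the dienal? The calculation gives a barrier of 97.9 kcal/mol in electronic energy at B3LYP-D3/TZVP in the gas phase (above the reactant as the data set optimised it on its own). How do the two sides compare? The calculation gives a reaction energy of 48.5 kcal/mol in electronic energy at B3LYP-D3/TZVP in the gas phase (between the molecules of the two sides, each as the data set optimised it on its own). For the back reaction, in which the aminoalkyne and the enal are joined, it gives a reverse barrier of 49.4 kcal/mol in electronic energy at B3LYP-D3/TZVP in the gas phase (above the separate products, each as the data set optimised it on its own).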